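`O=[S:5]1(=O)[CH2:7][CH:10]=[CH:1][C:3](c2ccccc2)=[CH:8][CH2:2]1`

Sulfur S5 bears two oxygen atoms and stands in a seven-membered ring between two methylene carbons, C7 and C2. Each of these carbons has an alkene carbon as its neighbour in the ring: C7 is bonded to C10, and C2 to C8. A phenyl group stands on C3, the one ring carbon with no hydrogen. Counted from S5 through C2, C3 is the third ring carbon; counted through C7, it is the fourth, and C7 and C2 are different positions as drawn. The reaction as drawn is `O=[S:5]1(=O)[CH2:7][CH:10]=[CH:1][C:3](c2ccccc2)=[CH:8][CH2:2]1>>O=[S:5]=O.c1ccc(/[C:3](=[CH:1]/[CH:10]=[CH2:7])[CH:8]=[CH2:2])cc1`. As drawn, from left to right, this step is a cheletropic loss of sulfur dioxide from a 2,7-dihydrothiepine 1,1-dioxide to a hexa-1,3,5-triene whose middle double bond is cis along the chain.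

The two carbon-carbon double bonds of the ring lie between C10 and C1 and between C3 and C8, and the single bond C1-C3 links them. The two bonds to sulfur, C7-S5 and C2-S5, break, and S5 departs with both its oxygen atoms as sulfur dioxide. C7-C10 rises to a double bond, C1-C3 rises to a double bond and C8-C2 rises to a double bond. C10-C1 drops to a single bond and C3-C8 drops to a single bond. The seven-membered ring is gone: the organic product is an open chain of six carbons running from C7 to C2, with C7 and C2 each a methylene end that bears no sulfur.

Counted from the reactant at its lowest located minimum: electronic energies, gas phase, geometries from B3LYP-D3(BJ)/def2-SVP throughout. +1.6 kcal/mol: by so much this step's barrier moves from B3LYP/def2-SVP, 18.4 kcal/mol, to B3LYP-D3(BJ)/def2-SVP, 20.0 kcal/mol. The class's own record, 137 steps computed alike: a median move of +1.6 kcal/mol, eight of ten from +0.9 kcal/mol to +1.8 kcal/mol: this step lies inside that span. The barrier at B3LYP-D3(BJ)/def2-SVP of a next step computed alike is estimated by its barrier at B3LYP/def2-SVP with the class's median added, give or take 0.7 kcal/mol: for eight of ten or more of the counted steps the allowance was enough. If nothing is added, this step's barrier at B3LYP/def2-SVP is 1.6 kcal/mol off the one at B3LYP-D3(BJ)/def2-SVP; the median puts the sum at 20.0 kcal/mol, a distance of 0.0 kcal/mol: within the allowance. This step is itself among the 137 steps counted. B3LYP-D3(BJ)/def2-SVP puts this step's barrier too low: on the same geometries ωB97M-V/def2-TZVP gives 37.3 kcal/mol.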